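Picture what the forecaster thought on first seeing the two structures: it reasoned that this ring closure should cost a great deal. Let me walk you through the case.

Start with what you can read off the drawings yourself. The open reactant is `[H]/N=C(NC)\C(O)=C(\C)O`, and with labels it reads `[H]/N=C(\[C:8](O)=[C:7](\C)O)[NH:3]C`. N3 is the nitrogen that carries a methyl group and one hydrogen. C7 carries a methyl group and a hydroxyl group, and it is drawn with a double bond to C8, which bears a hydroxyl group of its own. What has to happen? N3-C7 forms, and a ring of four atoms closes. C8-C7 drops to a single bond. In the product, `[H]/N=C1\[C-:8](O)[C@@:7](C)(O)[N@@H+:3]1C`, N3 is drawn with a positive formal charge and C8 with a negative one.

Now the forecast. The forecaster reasoned that separated charges with no surrounding medium to support them should place the product high above the reactant. It expected the small ring to add a further cost. The forecaster judged C7 to be a poor target for attack, since the oxygen on it was thought to feed electron density into the double bond. The forecaster argued that the lone pair on N3 would be tied up in the neighbouring carbon-nitrogen system. From all this it expected a high barrier. For a closure of that kind the forecaster expected a late transition state, and it expected the distance between N3 and C7 to lie close to its final value there.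

What does the calculation give? Begin with geometry. At the saddle point the reacting atoms form a ring of four, and the calculation finds N3-C7 measuring 2.01 Å at the transition state. For reference, the closed ring has N3-C7 measuring 1.58 Å at the product end of the path. The vibration along the path shows up as a single imaginary frequency of 371i cm-1, and the path runs in one stage.

How far along is the new bond? One word on terms: by bond order is meant the Wiberg bond order in the IAO basis, by charge the IAO charge, at B3LYP-D3(BJ)/def2-SVP. The calculation gives a bond order of 0.43 for N3-C7 at the transition state and a bond order of 1.09 for C8-C7. On that scale, N3-C7 has covered 53% of the way to its product bond order. You can look at the charges too. The calculation puts a charge of -0.37 e on N3 at the reactant end of the path and a charge of 0.23 e on C7. At the saddle point it puts a charge of -0.26 e on N3 at the transition state and a charge of 0.35 e on C7.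

Now you need energies, and with them a convention: the level is ωB97M-V/def2-TZVP//B3LYP-D3(BJ)/def2-SVP in the gas phase and the energies are given in electronic energy, unless something else is named; a barrier is counted from the minimum at the reactant end of the path. How high is the climb? The calculation gives a 57.7 kcal/mol barrier in electronic energy above the minimum at the reactant end of the path at ωB97M-V/def2-TZVP//B3LYP-D3(BJ)/def2-SVP in the gas phase. Where does the ring end up? The calculation gives a reaction energy of 45.3 kcal/mol in electronic energy between the minima at the two ends of the path at ωB97M-V/def2-TZVP//B3LYP-D3(BJ)/def2-SVP in the gas phase.

That leaves the verdicts, item by item. On the height of the climb: the blind forecast of 42.0 kcal/mol for the barrier in electronic energy above the minimum at the reactant end of the path at ωB97M-V/def2-TZVP//B3LYP-D3(BJ)/def2-SVP in the gas phase came out 15.7 kcal/mol too low. On the new bond: the blind forecast of 1.75 Å for N3-C7 at the transition state came out 0.26 Å too short. On the position of the saddle point along the path: the blind forecast that the transition state would be late does not hold: this is a central transition state.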